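In `[CH:1]#[N+:6][CH2-:8].C[C:2]#[C:4]c1cc(F)cc(F)c1>>C[C:2]1=[C:4](c2cc(F)cc(F)c2)[CH2:8][N:6]=[CH:1]1`, one hydrogen sits on C1 and two hydrogens on C8, the two ends of the chain C1, N6, C8, while a methyl group sits on C2 and a phenyl ring with fluorine at both meta positions sits on C4, the two ends of the alkyne. The step drawn here, read from left to right, is a 1,3-dipolar cycloaddition of a nitrile ylide to an alkyne. In the nitrile ylide `[CH:1]#[N+:6][CH2-:8]`, a triple bond joins C1 to the central nitrogen, N6 carries the formal positive charge and C8 the formal negative charge. Two bonds form: C1-C2 joins the methine end of the ylide to the methyl-bearing alkyne carbon, and C8-C4 joins the methylene end to the aryl-bearing alkyne carbon. C2-C4 drops to a double bond, and the carbon-nitrogen triple bond of the ylide becomes a double bond. The product `C[C:2]1=[C:4](c2cc(F)cc(F)c2)[CH2:8][N:6]=[CH:1]1` holds a new five-membered ring with no formal charges, in which C8 is a ring methylene and C1 a ring methine bonded to C2. On geometries from B3LYP-D3(BJ)/def2-SVP throughout: electronic energies in the gas phase, with barriers from the complex of the two partners. Between B3LYP/def2-SVP and B3LYP-D3(BJ)/def2-SVP this step's barrier moves by -2.7 kcal/mol: from 14.8 kcal/mol to 12.1 kcal/mol. In its class the 61 steps computed alike have a median move of -1.7 kcal/mol; eight of ten are found in the span from -2.8 kcal/mol to +0.2 kcal/mol: this step lies inside that span. A median move of -1.7 kcal/mol is less than the scatter around it: the allowance counts for more than the median; for a next step computed alike expect the barrier at B3LYP-D3(BJ)/def2-SVP within 1.9 kcal/mol of its barrier at B3LYP/def2-SVP plus the class's median: for eight of ten or more of the counted steps the allowance was enough. Taken as it is, this step's barrier at B3LYP/def2-SVP misses the one at B3LYP-D3(BJ)/def2-SVP by 2.7 kcal/mol; after the median is added the sum, 13.1 kcal/mol, stands 1.0 kcal/mol away, within the allowance. This step belongs to the 61 steps counted.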